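Which bonds have to be made and broken in `CC(=O)/[CH:5]=[CH:1]/[CH2:3][SiH3:7]>>CC(=O)[C@H:5]([CH:1]=[CH2:3])[SiH3:7]`? The step drawn here, read from left to right, is a 1,3-silyl shift of an allylsilane. Si7-C5 forms and Si7-C3 breaks, so silicon gains one bond to carbon and loses one. Two further bonds belong on the list: C3-C1 rises to a double bond and C1-C5 drops to a single bond.

Note to self on the starting molecule, reading the chain from the left. A methyl group sits on a carbonyl carbon, and that acetyl group is attached to C5. C5 carries one hydrogen and is double-bonded to C1, which also carries one hydrogen. The double bond is drawn trans: the acetyl group on C5 and the methylene carbon C3 on C1 stand on opposite sides of it. C3 carries two hydrogens and the silyl group, and Si7 in that group carries three hydrogens of its own. The allyl unit is therefore C5, C1 and C3, with silicon on the C3 end and the acetyl group on the C5 end.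

The acetyl group stays whole on C5, Si7 keeps its three hydrogens, and every hydrogen on the chain stays on its carbon. Reactant and product are isomers, built from the same atoms.

New in the product are the Si7-C5 bond and the C3-C1 double bond. C5 now bears a hydrogen, the acetyl group, the silyl group and a vinyl group made of C1 and C3. Those are four different groups, which makes C5 a stereocentre, drawn with one defined configuration. In the transition state the acetyl carbonyl group is turned s-cis to the reacting C1-C5 double bond.

Both barriers count from the reactant at its lowest located minimum, at B3LYP-D3(BJ)/def2-SVP in the gas phase, with geometries and harmonic frequencies of that level; in this class one molecule passes through the saddle point. Vibrations keep half a quantum each even at absolute zero: the zero-point energy; its change on the way to the saddle point goes into the barrier. A correction of -0.9 kcal/mol leads from 43.0 kcal/mol in electronic energy to 42.1 kcal/mol with zero-point energy. 145 reactions counted for the class: a median correction of -1.1 kcal/mol, four in five between -1.3 kcal/mol and -0.9 kcal/mol. What to try on a further reaction of the class: take off 1.1 kcal/mol, allow a margin of 0.2 kcal/mol; at least four cases in five stayed inside that. 43.0 kcal/mol less 1.1 kcal/mol leaves 41.9 kcal/mol; computed: 42.1 kcal/mol; the gap, 0.2 kcal/mol, lies inside the margin.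

How often such an estimate holds was counted on some computed cases of the class; for further cases it may hold less often.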